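The reactant `C[C:8](=O)[N:2](C)[CH:9]=O` is an imide in which one nitrogen, N2, carries three carbon substituents: a methyl group, an acetyl group whose carbonyl carbon is C8, and a formyl group whose carbonyl carbon is C9. The only hydrogen on C9 is H9. The products are `C[N:2]=[C:9]=O` and `C[CH:8]=O`. Setting the two sides against each other shows what the step requires. C9-H9 breaks, C8-H9 forms, and N2-C8 breaks. N2-C9, drawn single in the reactant, rises to a double bond in the product with the cumulated nitrogen-carbon-oxygen unit. The reacting atoms N2, C9, H9 and C8 form a ring of four atoms at the transition state, and one molecule gives two.

What would one expect from these drawings alone? The forecaster reasoned that the nitrogen lone pair would push toward C9 and expel H9 as a hydride toward the acetyl carbonyl carbon. It reasoned that the arrival of the hydrogen at C8 would be the trigger and that the rupture of the nitrogen-acyl bond would be its consequence. The forecaster therefore expected the new bond to hydrogen to be already close to a bonding distance, and expected the nitrogen-acyl bond to be stretched but still partly intact. By the same argument the forecaster judged that C8-H9 would be further along than N2-C8. On the energy, the forecaster argued that a hydrogen shift within four centres should be costly because the hydrogen would be handed over at a sharply bent geometry. It thought that an amide bond would be given up while the new pi bond would be only partly in place. The forecaster held that the acetyl carbonyl and the methyl group on nitrogen would help but would not compensate.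

The geometry of the saddle point comes next, and the calculation gives 1.37 Å for C8-H9 and 1.43 Å for C9-H9 and 1.90 Å for N2-C8 at the transition state. For the hydrogen between its two carbons, C8-H9 at the transition state, 1.37 Å, is shorter than C9-H9, 1.43 Å. On the forming bond, the blind forecast of 1.40 Å for C8-H9 at the transition state came out 0.03 Å too long, which counts as a hit. On the breaking bond to nitrogen, the forecast of 1.85 Å for N2-C8 came out 0.05 Å too short, which counts as a hit.

Distances alone leave open how far each bond has changed, and for that a definition is needed: by bond order is meant the Wiberg bond order in the IAO basis, by charge the IAO charge, at B3LYP-D3(BJ)/def2-SVP on the data set's geometries. On this measure C8-H9 stands at 50% of its change in bond order at the transition state, C9-H9 stands at 59% of its change in bond order, and N2-C8 stands at 62% of its change in bond order. The fourth bond of the ring is described by a bond order of 1.53 for N2-C9. On the comparison of the new bond to hydrogen with the breaking bond to nitrogen: the blind forecast that C8-H9 would be further along than N2-C8 at the transition state has the numbers leaning against it: they put N2-C8 ahead, though not by enough on every measure for a firm call. As to where the transition state stands between the two sides, on average the three forming and breaking bonds stand at 57% of their change in bond order at the transition state, and the saddle point is central. Is the migrating hydrogen charged there? The calculation gives H9 with a charge of 0.03 e at the transition state.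

Only now does the question of height arise, and a convention is needed for it: barriers are counted from the reactant as the data set optimised it on its own; unless something else is named they are given in electronic energy, in the gas phase, at B3LYP-D3/TZVP. The energies are the RGD1 data set's own, at B3LYP-D3/TZVP; the set assigned the saddle point to this reaction with a trained classifier and reports no path followed from it at a DFT level; bond orders and charges are ours, at B3LYP-D3(BJ)/def2-SVP on the data set's geometries. For the fragmentation the calculation gives a barrier of 68.4 kcal/mol in electronic energy at B3LYP-D3/TZVP in the gas phase (above the reactant as the data set optimised it on its own). Held against that value, the blind forecast of 52.0 kcal/mol for the barrier in electronic energy at B3LYP-D3/TZVP in the gas phase (above the reactant as the data set optimised it on its own) came out 16.4 kcal/mol too low. For the two sides compared, the calculation gives a reaction energy of 22.9 kcal/mol in electronic energy at B3LYP-D3/TZVP in the gas phase (between the molecules of the two sides, each as the data set optimised it on its own). For the back reaction, in which the two products recombine to the imide, the calculation gives a reverse barrier of 45.5 kcal/mol in electronic energy at B3LYP-D3/TZVP in the gas phase (above the separate products, each as the data set optimised it on its own).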